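`C/[N:1]=[N+:6](\C)[N-:7]C(=O)C(F)(F)F.c1csc([C:2]#[CH:3])c1`

Two bonds have to be made, N1-C3 and N7-C2, and they are read from the reaction as drawn: `C/[N:1]=[N+:6](\C)[N-:7]C(=O)C(F)(F)F.c1csc([C:2]#[CH:3])c1>>C[N:1]1[N:6](C)[N:7](C(=O)C(F)(F)F)[C:2](c2cccs2)=[CH:3]1`. The step drawn here, read from left to right, is a 1,3-dipolar cycloaddition of an azimine to an alkyne.

The azimine `C/[N:1]=[N+:6](\C)[N-:7]C(=O)C(F)(F)F` is an open chain of three nitrogens, N1, N6 and N7. N1 carries a methyl group and is drawn with a double bond to N6. N6 carries another methyl group and the positive formal charge. N7 carries the negative formal charge and a trifluoroacetyl group, whose carbonyl carbon bears a trifluoromethyl group. The alkyne `[CH:3]#[C:2]c1cccs1` has two reacting atoms joined by a triple bond: C2 carries a thiophene ring, attached through the ring carbon next to sulfur, and C3 is the terminal carbon with its one hydrogen.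

The two ends of the nitrogen chain are N1 and N7, and each is joined to one alkyne carbon: N1 to the hydrogen-bearing C3, N7 to the thiophene-bearing C2. Every connection drawn in the two reactants is still present in the product. In the azimine chain, N1-N6 drops to a single bond, and N6-N7 is drawn single on both sides. C3-C2 is drawn triple in the alkyne and double in the product. What is new in the product `C[N:1]1[CH:3]=[C:2](c2cccs2)[N:7](C(=O)C(F)(F)F)[N:6]1C` is a five-membered ring of N1, N6, N7, C2 and C3, drawn with no formal charge on any nitrogen; N1 and N6 each bear a methyl group, N7 the trifluoroacetyl group, C2 the thiophene ring and C3 its hydrogen.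

Counted from the separated molecules; in this class two molecules meet at the saddle point; all at B3LYP-D3(BJ)/def2-SVP, geometries and harmonic frequencies too, as ideal gases at 298.15 K and 1 atm each. A Gibbs free energy of activation adds to the electronic barrier the changes in zero-point energy, thermal enthalpy and, times minus the temperature, entropy. This reaction's barrier: 5.0 kcal/mol in electronic energy, 19.3 kcal/mol in free energy; the correction is +14.3 kcal/mol. By itself the entropy term is +13.9 kcal/mol: two molecules that moved freely are one unit at the saddle point, and that motion is now vibration. 338 reactions counted for the class: a median correction of +13.7 kcal/mol, four in five between +12.1 kcal/mol and +14.7 kcal/mol; here it lies inside that range. Adding 13.7 kcal/mol to the electronic barrier of each of these reactions gave the one in free energy to within 1.6 kcal/mol in at least four cases in five: the margin to keep. For this reaction the sum is 18.7 kcal/mol, the computed barrier 19.3 kcal/mol: a gap of 0.6 kcal/mol, inside the margin. On the same geometries the more reliable ωB97M-V/def2-TZVP gives this step an electronic barrier of 13.1 kcal/mol.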